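Student: If a transition state is one single point, what number am I supposed to quote when somebody asks for "the barrier" of this cycloaddition?

Tutor: Let us look at the molecules before touching any number. The first partner is `Br[C:3]#[N+:8][O-:1]`. Its carbon C3 carries a bromine atom and is triply bonded to N8, which bears a formal positive charge, and N8 is joined to O1, which bears a formal negative charge. The second partner is `CC[C:6](C)=[CH2:7]`. Its carbon C6 carries a methyl and an ethyl group, while C7 is an unsubstituted methylene end. The product is `CC[C@@:6]1(C)[C:3](Br)=[N:8][O:1][CH2:7]1`, a five-membered ring. To reach it, C3-C6 forms and O1-C7 forms. C3-N8 drops to a double bond, and C6-C7 drops to a single bond. At the transition state the reacting atoms form a ring of five atoms. How high is that saddle point, which kind of energy do we mean, and from where do we count?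

A convention comes before any energy: what follows is electronic energy at ωB97M-V/def2-TZVP on geometries from B3LYP-D3(BJ)/def2-SVP in the gas phase wherever nothing else is named, with each barrier counted from the separated molecules. Under that convention the calculation gives a barrier of 13.0 kcal/mol in electronic energy above the separated molecules at ωB97M-V/def2-TZVP//B3LYP-D3(BJ)/def2-SVP in the gas phase.

Now we change the kind of energy, one rung at a time. Zero-point energy is the vibrational energy that a molecule keeps even in its lowest vibrational state. With that term included, the computed value is a barrier of 13.7 kcal/mol in electronic energy with zero-point energy above the separated molecules at ωB97M-V/def2-TZVP//B3LYP-D3(BJ)/def2-SVP in the gas phase. The next rung is the enthalpy, where we find a barrier of 12.9 kcal/mol in enthalpy above the separated molecules at ωB97M-V/def2-TZVP//B3LYP-D3(BJ)/def2-SVP in the gas phase. Then comes the free energy, and here going from electronic energy to free energy (harmonic, 1 atm) at B3LYP-D3(BJ)/def2-SVP in the gas phase raises the barrier, counted from the separated molecules, by 12.7 kcal/mol. At the level of our convention this rung reads as a barrier of 25.7 kcal/mol in free energy (harmonic, 1 atm) above the separated molecules at ωB97M-V/def2-TZVP//B3LYP-D3(BJ)/def2-SVP in the gas phase. How are the low-frequency vibrations handled? With the other treatment of them the same saddle point has a barrier of 25.6 kcal/mol in free energy (low modes after Grimme, 1 atm) above the separated molecules at ωB97M-V/def2-TZVP//B3LYP-D3(BJ)/def2-SVP in the gas phase. Which standard state is meant? Changing it leaves us with a barrier of 23.8 kcal/mol in free energy (low modes after Grimme, 1 M) above the separated molecules at ωB97M-V/def2-TZVP//B3LYP-D3(BJ)/def2-SVP in the gas phase.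

The remaining question is the starting point of the count. From where else can the climb of two partners be counted? For the second starting point the calculation finds a barrier of 16.4 kcal/mol in electronic energy above the complex of the two partners at ωB97M-V/def2-TZVP//B3LYP-D3(BJ)/def2-SVP in the gas phase. In free energy, the same zero yields a barrier of 18.2 kcal/mol in free energy (low modes after Grimme, 1 atm) above the complex of the two partners at ωB97M-V/def2-TZVP//B3LYP-D3(BJ)/def2-SVP in the gas phase. How far apart do the two zeros lie at the level of the geometries? There, counted from the complex of the two partners the barrier in electronic energy at B3LYP-D3(BJ)/def2-SVP in the gas phase is 5.3 kcal/mol higher than counted from the separated molecules. One caution: in a basis of this size each partner borrows the other's basis functions once the two are close, which lowers the complex and the transition state by a few kcal/mol against the separated molecules (basis-set superposition).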